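`C1CC1[C:9]([O:6][CH2:8][CH:5]=[CH2:7])=[CH2:4]`

Both reactants are allyl vinyl ethers, and both carry the same chain on O6: C8 is bonded to O6, C5 to C8, and C7 closes the allyl unit through its double bond to C5. On the other side of O6 stands C9, which bears the methylene end C4 through a double bond. The cyclopropyl member runs as `C1CC1[C:9]([O:6][CH2:8][CH:5]=[CH2:7])=[CH2:4]>>C1CC1[C:9](=[O:6])[CH2:4][CH2:7][CH:5]=[CH2:8]`, the isopropyl member as `CC(C)[C:9]([O:6][CH2:8][CH:5]=[CH2:7])=[CH2:4]>>CC(C)[C:9](=[O:6])[CH2:4][CH2:7][CH:5]=[CH2:8]`. C4-C7 forms and O6-C8 breaks. C9-O6 rises to a double bond, C4-C9 drops to a single bond, C8-C5 rises to a double bond and C5-C7 drops to a single bond. The reacting atoms make up a ring of six atoms at the transition state, a boat in both members.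

The one change sits on C9. In the first member C9 bears a ring of three carbons. In the second it bears a carbon with two methyl groups. C9 carries neither the forming nor the breaking bond, while its neighbours O6 and C4 carry one each.

From the structures alone, the forecaster reasoned that the oxygen would take on negative character as its bond to C8 loosened. It expected C9 to acquire some positive weight. A group able to push electron density into C9 by conjugation should therefore help. The forecaster argued that the bent ring bonds of the cyclopropyl group could overlap with the developing pi system at C9. An isopropyl group would offer only a weak inductive push. It reasoned that the ring would conjugate with the vinyl group in the reactant as well, but that the transition state would benefit more. The forecaster thought that the compact ring would intrude less on the allyl fragment in the boat than the branched group would. It expected the cyclopropyl member to have the lower barrier and put a figure on the gap.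

The level is ωB97M-V/def2-TZVP//B3LYP-D3(BJ)/def2-SVP in the gas phase and the energies are given in electronic energy, unless something else is named; a barrier is counted from the reactant at its lowest located minimum. On the order of the two barriers, the blind forecast that the cyclopropyl member would have the lower barrier holds: the barrier in electronic energy above the reactant at its lowest located minimum at ωB97M-V/def2-TZVP//B3LYP-D3(BJ)/def2-SVP in the gas phase for the isopropyl member, 36.9 kcal/mol, is higher than that for the cyclopropyl member, 33.7 kcal/mol. The blind forecast of 1.3 kcal/mol for the gap by which the cyclopropyl member would lie below the other, both barriers taken in electronic energy above the reactant at its lowest located minimum at ωB97M-V/def2-TZVP//B3LYP-D3(BJ)/def2-SVP in the gas phase, came out 1.9 kcal/mol too small, which counts as a hit. Read from one member to the other, the barrier in electronic energy above the reactant at its lowest located minimum at ωB97M-V/def2-TZVP//B3LYP-D3(BJ)/def2-SVP in the gas phase of the isopropyl member lies 3.2 kcal/mol above that of the cyclopropyl member.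

Each transition state now raises one question: how far have O6-C8 and C4-C7 come? By bond order is meant the Wiberg bond order in the IAO basis, at B3LYP-D3(BJ)/def2-SVP. O6-C8 is further along than C4-C7 at the transition state of the cyclopropyl member, and at the transition state of the isopropyl member, C4-C7 is less advanced than O6-C8. Set side by side, the two members are about the same in the mean share of their change in bond order that the two forming and breaking bonds have made, the share of its change in bond order that C4-C7 has made, the share of its change in bond order that O6-C8 has made and the synchronicity, all at the transition state. Along the path, the transition state is central in both members.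

The step ends in the ketones `[CH2:8]=[CH:5][CH2:7][CH2:4][C:9](=[O:6])C1CC1` and `[CH2:8]=[CH:5][CH2:7][CH2:4][C:9](=[O:6])C(C)C`, each with a terminal double bond between C5 and C8. For these two products, the reaction energy in electronic energy between the separate, relaxed molecules of the two sides at ωB97M-V/def2-TZVP//B3LYP-D3(BJ)/def2-SVP in the gas phase for the isopropyl member, -20.4 kcal/mol, is higher than that for the cyclopropyl member, -23.3 kcal/mol. For the same two transition states, the barrier in electronic energy above the reactant at its lowest located minimum at B3LYP-D3(BJ)/def2-SVP in the gas phase for the isopropyl member, 30.7 kcal/mol, is higher than that for the cyclopropyl member, 28.3 kcal/mol.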